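In `N[NH:5][CH2:2][NH:3][CH2:4]O>>N[NH:5][CH2:4]O.[NH:3]=[CH2:2]`, C4-N5 has to be made while C4-N3 and C2-N5 have to be broken: how high is the barrier of this step, and how much does it depend on the kind of calculation used?

A class here gathers steps in which the same bonds change; in this step a carbon-nitrogen bond forms, two carbon-nitrogen bonds break and a carbon-nitrogen single bond becomes a double bond; its fellow members are steps that start from one molecule, from a public data set, recomputed here. The class takes in which changing bonds share an atom and leaves out all else in a structure; in size the members go up to 10 non-hydrogen atoms.

Let us take the molecules in turn. The reactant `N[NH:5][CH2:2][NH:3][CH2:4]O` is an open chain of six non-hydrogen atoms. At one end stands an amino group, bonded to N5; N5 carries one hydrogen and is bonded to C2. C2 is a methylene carbon that links N5 to N3. N3 carries one hydrogen and links C2 to C4, and C4 is a second methylene carbon, which bears the hydroxyl group at the other end of the chain. At the saddle point the reacting atoms form a ring of four atoms: C2, N3, C4 and N5. The step splits the one molecule into two. In `N[NH:5][CH2:4]O` the new C4-N5 bond joins C4, with its hydroxyl group, to N5, the nitrogen with the amino group. In `[CH2:2]=[NH:3]`, an imine, C2-N3 rises to a double bond, and these two atoms are the only non-hydrogen atoms of the molecule.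

Electronic energies in the gas phase, barriers from the minimum at the reactant end of the path; both levels on geometries from B3LYP-D3(BJ)/def2-SVP. Between B3LYP/def2-SVP and B3LYP-D3(BJ)/def2-SVP this step's barrier moves by -0.5 kcal/mol: from 90.2 kcal/mol to 89.7 kcal/mol. In its class, 162 steps computed alike, the same change comes to -0.7 kcal/mol in the median and to between -1.6 kcal/mol and +0.2 kcal/mol in eight of ten: this step lies inside that span. The class's median move, -0.7 kcal/mol, is smaller than the allowance, so it is the allowance that counts; for a next step computed alike expect the barrier at B3LYP-D3(BJ)/def2-SVP within 0.9 kcal/mol of its barrier at B3LYP/def2-SVP plus the class's median: the sum lay that near in eight of ten or more of the steps counted. Taken as it is, this step's barrier at B3LYP/def2-SVP misses the one at B3LYP-D3(BJ)/def2-SVP by 0.5 kcal/mol; with the median added the sum reads 89.5 kcal/mol and misses by 0.2 kcal/mol: within the allowance. This step belongs to the 162 steps counted.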